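In `N#CC[C:8]#[N+:9][N-:6][C:3]1=[C:7]([CH3:10])CCC1>>N#CC/[CH:8]=[N:9]/[N:6]=[C:3]1/CCC[C:7]1=[CH2:10]`, the bond H10-C8 has to be made and the bond H10-C10 has to be broken.

The step drawn here, read from left to right, is a [1,6] shift of hydrogen from a methyl group, cis to the dipole on the far carbon of the vinyl group, to the nitrile carbon of an N-vinyl nitrile imine, giving an azine. This shift is one of two rival steps of this nitrile imine, and this calculation does not show it to beat the other, ring closure to a 4H-pyrazole.

What makes up the dipole of the reactant? It runs over C8, N9 and N6. C8 bears a cyanomethyl group and a triple bond to N9, N9 bears a formal positive charge, and N6 bears a formal negative charge.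

Where does the hydrogen start? H10 stands on C10, the carbon of a methyl group on C7. C7 belongs to a five-membered carbocycle, where a double bond joins it to C3. C3 bears N6, which makes the ring's double bond the vinyl group on the nitrile imine.

What is new in the product? C8 now bears the former H10 beside the cyanomethyl group, and its triple bond to N9 is drawn double. C3-N6 rises to a double bond, C7-C3 drops to a single bond, and C10-C7 rises to a double bond, which makes C10 a methylene end on the ring. The product bears no formal charges.

Counted from the reactant at its lowest located minimum: electronic energies, gas phase, geometries from B3LYP-D3(BJ)/def2-SVP throughout.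

28.7 kcal/mol at B3LYP/def2-SVP, 26.7 kcal/mol at B3LYP-D3(BJ)/def2-SVP: this step's barrier moves by -2.0 kcal/mol between the two. The median move among 99 steps of its class computed alike is -2.5 kcal/mol; the middle eight tenths reach from -3.3 kcal/mol to -0.9 kcal/mol: this step lies inside that span. What carries over to a next step computed alike is the barrier at B3LYP/def2-SVP plus the class's median, with an allowance of 1.6 kcal/mol, as an estimate of the barrier at B3LYP-D3(BJ)/def2-SVP: the sum lay that near in eight of ten or more of the steps counted. Before anything is added, this step's two barriers stand 2.0 kcal/mol apart; the median puts the sum at 26.2 kcal/mol, a distance of 0.5 kcal/mol: within the allowance. This step is not among the 99 steps counted.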